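Reading off the drawing, `CCC[C:4](/[CH:9]=[N:6]/C)=[N+:7]=[N-:8]>>CCC[c:4]1[cH:9][n:6](C)[n:8][n:7]1`, a propyl chain sits on C4, a methyl group on N6, and one hydrogen on C9. As drawn, from left to right, this step is a ring closure of an alpha-diazoimine to a 1,2,3-triazole. The left side is an open chain: C4 bears the diazo group, N7 formally positive and N8 formally negative, and is joined to C9, the carbon of the imine whose nitrogen is N6. The right side is an uncharged five-membered ring of two carbons and three nitrogens. Its atoms run C4, C9, N6, N8, N7, and the closing link is N6-N8, the one new bond, from the imine nitrogen to the end nitrogen of the diazo group. No bond between two atoms is gone. With the ring drawn in alternating single and double bonds, C9-C4 rises to a double bond, and N6-C9 and C4-N7 each drop to a single bond.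

Only the level of the energy changes: the geometries are those of B3LYP-D3(BJ)/def2-SVP; the energies are electronic, in the gas phase; reaction energies are differences between the reactant and the product, each at its lowest located minimum. This step's reaction energy is -22.1 kcal/mol at B3LYP-D3(BJ)/def2-SVP and -27.9 kcal/mol at ωB97M-V/def2-TZVP, a shift of -5.8 kcal/mol. Within the class, over 92 counted steps, the same change of level shifts the reaction energy by -4.5 kcal/mol in the median, by -5.7 kcal/mol to -3.9 kcal/mol in eight of ten; this step, one of those counted, lies under that span. As to a further step of the class, take 4.5 kcal/mol off its reaction energy at B3LYP-D3(BJ)/def2-SVP to estimate the one at ωB97M-V/def2-TZVP, usually to within 1.2 kcal/mol, as far as that span reaches from the median; what the margin covers is the shift's spread among the counted steps, not the error of either level. This step by the rule: -22.1 kcal/mol less 4.5 kcal/mol comes to -26.6 kcal/mol; the calculation at ωB97M-V/def2-TZVP has -27.9 kcal/mol; the difference, 1.3 kcal/mol, is outside the margin.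

How often such an estimate holds was counted on some computed cases of the class; for further cases it may hold less often.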